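Question: how high is the barrier when `CC(C)(C)[S-:3]` displaces bromide from `C[CH2:8][Br:6]`, and what does that number depend on?

Read the structures as drawn. S3 carries the negative charge and is bonded to a carbon with three methyl groups. C8 is a methylene carbon that bears one methyl group, two hydrogens and Br6. In the one step, S3-C8 forms and C8-Br6 breaks, giving `CCSC(C)(C)C` and `[Br-]`.

The forecaster reasoned that a soft sulfur anion with a diffuse charge should give up rather little stabilisation by the medium on the way to the transition state. It reasoned that the branched group lies one atom away from S3, and that the primary carbon should add only a slight penalty. The forecaster judged bromide to be a good leaving group whose charge the medium would stabilise well. For the reaction energy, the forecaster assumed two bonds of roughly equal strength, and it thought that the charge would be better accommodated on bromide, so that energy should be released.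

Now the convention: energies are given in electronic energy at ωB97M-V/def2-TZVP//B3LYP-D3(BJ)/ma-def2-SVP (with p functions on hydrogen) in a conductor-like polarizable continuum model of acetonitrile, unless something else is named, and a barrier is counted from the separated molecules; the geometries were optimised in that medium too. For the climb to the saddle point the calculation gives a barrier of 10.7 kcal/mol in electronic energy above the separated molecules at ωB97M-V/def2-TZVP//B3LYP-D3(BJ)/ma-def2-SVP (with p functions on hydrogen) in a conductor-like polarizable continuum model of acetonitrile. The blind forecast of 17.0 kcal/mol for the barrier in electronic energy above the separated molecules at ωB97M-V/def2-TZVP//B3LYP-D3(BJ)/ma-def2-SVP (with p functions on hydrogen) in a conductor-like polarizable continuum model of acetonitrile came out 6.3 kcal/mol too high. Across the whole step the optimised molecules yield a reaction energy in electronic energy between the separate, relaxed molecules of the two sides at ωB97M-V/def2-TZVP//B3LYP-D3(BJ)/ma-def2-SVP (with p functions on hydrogen) in a conductor-like polarizable continuum model of acetonitrile that comes to -38.4 kcal/mol. On that energy, the blind forecast of -31.0 kcal/mol for the reaction energy in electronic energy between the separate, relaxed molecules of the two sides at ωB97M-V/def2-TZVP//B3LYP-D3(BJ)/ma-def2-SVP (with p functions on hydrogen) in a conductor-like polarizable continuum model of acetonitrile came out 7.4 kcal/mol too high.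

From where is the count taken? The two partners form a complex on the way in, and starting there one obtains a barrier of 14.2 kcal/mol in electronic energy above the complex of the two partners at ωB97M-V/def2-TZVP//B3LYP-D3(BJ)/ma-def2-SVP (with p functions on hydrogen) in a conductor-like polarizable continuum model of acetonitrile. At the level of the geometries, counted from the complex of the two partners the barrier in electronic energy at B3LYP-D3(BJ)/ma-def2-SVP (with p functions on hydrogen) in a conductor-like polarizable continuum model of acetonitrile is 3.0 kcal/mol higher than counted from the separated molecules. Keep basis-set superposition in mind: with a double-zeta basis, partners that sit close use each other's basis functions, so the complex and the saddle point both come out a few kcal/mol too low relative to the separated molecules.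

Which level is used? On the same geometries, the barrier in electronic energy above the separated molecules in a conductor-like polarizable continuum model of acetonitrile, always with the saddle point and the minima on both sides as optimised at B3LYP-D3(BJ)/ma-def2-SVP (with p functions on hydrogen), comes to 6.3 kcal/mol at B3LYP-D3(BJ)/ma-def2-SVP (with p functions on hydrogen), 5.2 kcal/mol at B3LYP-D3(BJ)/def2-TZVP, 11.7 kcal/mol at ωB97X-D/def2-TZVP and 10.7 kcal/mol at ωB97M-V/def2-TZVP.

What surrounds the molecules comes next. For acetonitrile, going from the gas phase to a conductor-like polarizable continuum model of acetonitrile at B3LYP-D3(BJ)/ma-def2-SVP (with p functions on hydrogen), both on the geometries optimised in a conductor-like polarizable continuum model of acetonitrile, in electronic energy, raises the barrier, counted from the separated molecules, by 15.6 kcal/mol. At this level, and counted that way, more stabilisation by the medium is given up than the forecaster's guess of "rather little" suggested. For dichloromethane, going from the gas phase to a conductor-like polarizable continuum model of dichloromethane at B3LYP-D3(BJ)/ma-def2-SVP (with p functions on hydrogen), both on the geometries optimised in a conductor-like polarizable continuum model of acetonitrile, in electronic energy, raises the barrier, counted from the separated molecules, by 14.1 kcal/mol. For water, going from the gas phase to a conductor-like polarizable continuum model of water at B3LYP-D3(BJ)/ma-def2-SVP (with p functions on hydrogen), both on the geometries optimised in a conductor-like polarizable continuum model of acetonitrile, in electronic energy, raises the barrier, counted from the separated molecules, by 15.9 kcal/mol.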